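`C[C:9]([CH:3]=[CH2:1])=[CH2:2].COC(=O)[C:6](Cl)=[CH2:7]>>COC(=O)[C@:6]1(Cl)[CH2:1][CH:3]=[C:9](C)[CH2:2][CH2:7]1`

`CO[C:9]([CH:3]=[CH2:1])=[CH2:2].COC(=O)[C:6](Cl)=[CH2:7]>>COC(=O)[C@@:6]1(Cl)[CH2:1][CH:3]=[C:9](OC)[CH2:2][CH2:7]1`

As drawn, from left to right, either reaction is a Diels-Alder reaction.

The single change between the two structures is the group on C9 of the diene: the methyl member carries a methyl group there, and the methoxy member carries a methoxy group, bound to C9 through its oxygen. The diene of the methyl member is isoprene. Each diene has two double bonds, C1-C3 and C9-C2, joined through the single bond C3-C9. The dienophile is one molecule in both reactions, a methyl acrylate with a chlorine atom on C6; C6 also bears the methyl ester group and is double-bonded to the methylene carbon C7. In both reactions two bonds form, C1-C6 and C2-C7, and no bond breaks. C1-C3, C9-C2 and C6-C7 each drop to a single bond, and C3-C9 rises to a double bond. The changed group sits on an atom that is in neither new bond, next to C2, which is in one of them. Each product is a cyclohexene, its six-membered ring running through C1, C3, C9, C2, C7 and C6. The ring double bond C3-C9 carries the methyl or methoxy group at C9, and C6 holds the chlorine atom and the ester group.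

The numbers compared are electronic energies at B3LYP-D3(BJ)/def2-SVP; both members' barriers are counted from the separated molecules; which barrier is the lower is said only for gaps over 1.0 kcal/mol; one set of geometries, from the gas phase, serves both media. In the gas phase the calculation gives 8.7 kcal/mol for the methyl member and 6.8 kcal/mol for the methoxy member; the methoxy member's is the lower by 1.9 kcal/mol. The barriers in a conductor-like polarizable continuum model of acetonitrile are 8.7 kcal/mol for the methyl member and 7.2 kcal/mol for the methoxy member; between the two lies a gap of 1.5 kcal/mol, the methoxy member being the lower. From the gas phase to the conductor-like model of acetonitrile the methyl member's barrier moves by 0.0 kcal/mol and the methoxy member's by +0.4 kcal/mol; the gap, the methoxy member's barrier less the methyl member's, goes from -1.9 kcal/mol to -1.5 kcal/mol: a move of 0.4 kcal/mol. Over 3,459 counted pairs, made of 3,704 reactions of this class, a barrier's move has a median size of 0.8 kcal/mol, a gap's move one of 0.4 kcal/mol, and eight of ten gaps move by no more than 1.0 kcal/mol; the order that is called in the gas phase, in 2,014 pairs, stands in the conductor-like model of acetonitrile in 1,714, is turned round in 3 and is too close to call in 297; the count takes in this pair too. When a further pair of the class is taken up, what the gap is in the gas phase serves as the estimate in the conductor-like model of acetonitrile, and eight of ten stay within 1.0 kcal/mol of that; a barrier by itself moves by 0.8 kcal/mol in the median, at least twice as far as a gap (0.4 kcal/mol); these numbers are on the change of medium alone, not on how true the continuum model is. This pair's gap moves by 0.4 kcal/mol, within the allowance of 1.0 kcal/mol; the order of the two holds, with the methoxy member the lower in the gas phase as in the conductor-like model of acetonitrile.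

How often such an estimate holds was counted on some computed cases of the class; for further cases it may hold less often.

On the same geometries the more reliable ωB97M-V/def2-TZVP gives gas-phase barriers of 16.5 kcal/mol for the methyl member and 15.7 kcal/mol for the methoxy member. By those values the two barriers are too close to rank. In acetonitrile, by the same solvent shifts as above, they become 16.5 kcal/mol for the methyl member and 16.1 kcal/mol for the methoxy member, so there the two barriers are too close to rank.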